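`CC(=O)[C:7](C)=[N+:8]=[N-:6].COC(=O)C[C:3]#[CH:2]`

The ring in which the bonds change holds five atoms at the transition state, C7, N8, N6, C2 and C3, and it belongs to this reaction: `CC(=O)[C:7](C)=[N+:8]=[N-:6].COC(=O)C[C:3]#[CH:2]>>COC(=O)C[C:3]1=[CH:2][N:6]=[N:8][C@:7]1(C)C(C)=O`. The step drawn here, read from left to right, is a 1,3-dipolar cycloaddition of a diazo compound to an alkyne. The drawing names the changes. C7-C3 forms, and N6-C2 closes the ring of the product. C7-N8 drops to a single bond. C3-C2 starts as the triple bond of `C#CCC(=O)OC` and ends as a ring double bond in `COC(=O)C[C:3]1=[CH:2][N:6]=[N:8][C@:7]1(C)C(C)=O`. In the saddle point the carbonyl group on C7 stands s-trans.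

The saddle point and the minima on both sides were optimised at B3LYP-D3(BJ)/def2-SVP in the gas phase. Every other level here is a single point on those structures. How high is the barrier at the level of the geometry? What does each of the other levels give for the same saddle point? And how far does each number lie from the first one?

For what follows, unless the sentence names something else, read every energy as electronic energy at B3LYP-D3(BJ)/def2-SVP in the gas phase and every barrier as measured from the separated molecules. The geometry's own level gives a 9.9 kcal/mol barrier at B3LYP-D3(BJ)/def2-SVP in the gas phase, in electronic energy, above the separated molecules. The first single point returns a 20.8 kcal/mol barrier at B3LYP/def2-SVP//B3LYP-D3(BJ)/def2-SVP in the gas phase, in electronic energy, above the separated molecules. A change of basis set brings an 8.8 kcal/mol barrier at B3LYP-D3(BJ)/6-31G(d)//B3LYP-D3(BJ)/def2-SVP in the gas phase, in electronic energy, above the separated molecules. The next functional gives a 13.7 kcal/mol barrier at PBE0-D3(BJ)/def2-TZVP//B3LYP-D3(BJ)/def2-SVP in the gas phase, in electronic energy, above the separated molecules. Another single point comes to a 16.6 kcal/mol barrier at M06-2X/def2-TZVP//B3LYP-D3(BJ)/def2-SVP in the gas phase, in electronic energy, above the separated molecules. The series closes with an 18.0 kcal/mol barrier at ωB97X-D/def2-TZVP//B3LYP-D3(BJ)/def2-SVP in the gas phase, in electronic energy, above the separated molecules.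

Now the product side of the step, in the same order. The geometry's own level gives a reaction energy of -50.5 kcal/mol at B3LYP-D3(BJ)/def2-SVP in the gas phase, in electronic energy, between the separate, relaxed molecules of the two sides. The first single point returns a reaction energy of -39.5 kcal/mol at B3LYP/def2-SVP//B3LYP-D3(BJ)/def2-SVP in the gas phase, in electronic energy, between the separate, relaxed molecules of the two sides. Next stands a reaction energy of -53.6 kcal/mol at B3LYP-D3(BJ)/6-31G(d)//B3LYP-D3(BJ)/def2-SVP in the gas phase, in electronic energy, between the separate, relaxed molecules of the two sides. Then comes a reaction energy of -52.8 kcal/mol at PBE0-D3(BJ)/def2-TZVP//B3LYP-D3(BJ)/def2-SVP in the gas phase, in electronic energy, between the separate, relaxed molecules of the two sides. The fifth entry is a reaction energy of -47.0 kcal/mol at M06-2X/def2-TZVP//B3LYP-D3(BJ)/def2-SVP in the gas phase, in electronic energy, between the separate, relaxed molecules of the two sides. The series closes with a reaction energy of -49.7 kcal/mol at ωB97X-D/def2-TZVP//B3LYP-D3(BJ)/def2-SVP in the gas phase, in electronic energy, between the separate, relaxed molecules of the two sides.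

What, then, separates each barrier from the one at the level of the geometry? For the first single point, set against B3LYP-D3(BJ)/def2-SVP, B3LYP/def2-SVP//B3LYP-D3(BJ)/def2-SVP raises the barrier, counted from the separated molecules, by 10.9 kcal/mol; both barriers are in electronic energy in the gas phase. With the change of basis set, set against B3LYP-D3(BJ)/def2-SVP, B3LYP-D3(BJ)/6-31G(d)//B3LYP-D3(BJ)/def2-SVP lowers the barrier, counted from the separated molecules, by 1.1 kcal/mol; both barriers are in electronic energy in the gas phase. For the next functional, set against B3LYP-D3(BJ)/def2-SVP, PBE0-D3(BJ)/def2-TZVP//B3LYP-D3(BJ)/def2-SVP raises the barrier, counted from the separated molecules, by 3.8 kcal/mol; both barriers are in electronic energy in the gas phase. Then, set against B3LYP-D3(BJ)/def2-SVP, M06-2X/def2-TZVP//B3LYP-D3(BJ)/def2-SVP raises the barrier, counted from the separated molecules, by 6.7 kcal/mol; both barriers are in electronic energy in the gas phase. For the close of the series, set against B3LYP-D3(BJ)/def2-SVP, ωB97X-D/def2-TZVP//B3LYP-D3(BJ)/def2-SVP raises the barrier, counted from the separated molecules, by 8.1 kcal/mol; both barriers are in electronic energy in the gas phase.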